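Take the step as drawn, `c1ccc([C:6]#[N+:5][N-:3][CH:4]=[CH2:8])cc1>>c1ccc([C:6]2=[N:5][N:3]=[CH:4][CH2:8]2)cc1`, and look at what sits on its reacting atoms: C6 carries a phenyl group, and C8 is a methylene end. The step drawn here, read from left to right, is a 1,5-electrocyclisation of an N-vinyl nitrile imine. What do you have on the left? An open chain: C6 is joined to N5 by a triple bond, N5 to N3 by a single bond, N3 to C4 by a single bond, and C4 to C8 by a double bond. N5 carries a formal positive charge and N3 a formal negative charge. C4 holds one hydrogen, and C6 holds none. And on the right? A five-membered ring with no formal charges, in which the two nitrogens are neighbours and C8 is the one ring carbon with two hydrogens. Which bond is new? C6-C8 forms, and it closes the ring. Which bonds are gone? As drawn, no pair of atoms loses its link, and the remaining changes are in bond multiplicity. C6-N5 drops to a double bond. C4-C8 drops to a single bond. N3-C4 rises to a double bond. All energies are electronic energies in the gas phase; the geometries come from B3LYP-D3(BJ)/def2-SVP and stay the same at both levels; a reaction energy is the difference between the reactant and the product, each at its lowest located minimum. From B3LYP/def2-SVP to B3LYP-D3(BJ)/def2-SVP this step's reaction energy goes from -35.7 kcal/mol to -37.8 kcal/mol; that is a shift of -2.1 kcal/mol. Within the class, over 133 counted steps, the same change of level shifts the reaction energy by -1.5 kcal/mol in the median, by -2.1 kcal/mol to -0.7 kcal/mol in eight of ten; among those counted, this step lies at the lower end of that span. As to a further step of the class, the estimate of the reaction energy at B3LYP-D3(BJ)/def2-SVP is the value at B3LYP/def2-SVP less 1.5 kcal/mol, give or take 0.8 kcal/mol, that span's farthest reach from its median; the margin is on the shift between the two levels alone, not on how accurate either level is. This step by the rule: -35.7 kcal/mol less 1.5 kcal/mol comes to -37.2 kcal/mol; at B3LYP-D3(BJ)/def2-SVP the calculation gives -37.8 kcal/mol; 0.6 kcal/mol apart, inside the margin. On the same geometries the more reliable ωB97M-V/def2-TZVP gives this step a reaction energy of -49.7 kcal/mol.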